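What happens when `C/[CH:2]=[CH:7]/[CH:9]=[CH:8]/Cl` meets `Brc1ccc(C[CH:6]=[O:1])cc1`, and in how many ways can the two close a ring?

Let us take it slowly, from the drawings. All four paths start from these same two molecules, the diene and the aldehyde, and what differs is how they join. The diene has two ends: C2, which carries the methyl group, and C8, which carries the chlorine. The aldehyde brings its carbon, C6, and its oxygen, O1. Two pairings are open. In one pairing, C2 meets C6 and C8 meets O1, as path 2 has it: `C/[CH:2]=[CH:7]/[CH:9]=[CH:8]/Cl.Brc1ccc(C[CH:6]=[O:1])cc1>>C[C@H:2]1[CH:7]=[CH:9][C@@H:8](Cl)[O:1][C@@H:6]1Cc1ccc(Br)cc1`. Path 1 makes the same two bonds, C2-C6 and C8-O1. In the other pairing, C8 meets C6 and C2 meets O1, as path 3 has it: `C/[CH:2]=[CH:7]/[CH:9]=[CH:8]/Cl.Brc1ccc(C[CH:6]=[O:1])cc1>>C[C@H:2]1[CH:7]=[CH:9][C@@H:8](Cl)[C@@H:6](Cc2ccc(Br)cc2)[O:1]1`. Path 4 makes those same two bonds, C8-C6 and C2-O1. Either way, two bonds form and a ring of six atoms closes. On path 2, C7-C9 rises to a double bond, and C2-C7, C9-C8 and C6-O1 each drop to a single bond.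

Within each pairing, the two paths go by different names: path 2 is exo and path 1 endo, path 3 is endo and path 4 exo. Path 2 ends at `C[C@H]1C=C[C@@H](Cl)O[C@@H]1Cc1ccc(Br)cc1` and path 1 at `C[C@@H]1C=C[C@H](Cl)O[C@@H]1Cc1ccc(Br)cc1`. Path 3 ends at `C[C@H]1C=C[C@@H](Cl)[C@@H](Cc2ccc(Br)cc2)O1` and path 4 at `C[C@@H]1C=C[C@H](Cl)[C@@H](Cc2ccc(Br)cc2)O1`.

Three questions stand open. How far have the new bonds come at each transition state? How high is each barrier? And what goes with the barrier?

Take the bonds. By bond order is meant the Wiberg bond order in the IAO basis, at B3LYP-D3(BJ)/def2-SVP. Begin with the pairing of C2 with C6: C2-C6 has covered 49% of the way to its product bond order at the transition state of path 2, and C8-O1 has covered 34% of the way to its product bond order. Path 1 makes the same bonds: C2-C6 has covered 53% of the way to its product bond order at the transition state of path 1, and C8-O1 has covered 30% of the way to its product bond order. Now the pairing of C8 with C6: C8-C6 has covered 50% of the way to its product bond order at the transition state of path 3, and C2-O1 has covered 36% of the way to its product bond order. Path 4 has the same two bonds: C8-C6 has covered 47% of the way to its product bond order at the transition state of path 4, and C2-O1 has covered 36% of the way to its product bond order. How evenly do the two bonds move? The optimised structures show a synchronicity of 0.81 at the transition state of path 2 and a synchronicity of 0.84 at the transition state of path 3. Beside these stand a synchronicity of 0.87 at the transition state of path 4 and a synchronicity of 0.72 at the transition state of path 1.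

Now the heights. Energies are given in electronic energy at ωB97M-V/def2-TZVP//B3LYP-D3(BJ)/def2-SVP in the gas phase and a barrier is counted from the separated molecules, unless something else is named. In the calculation, in rising order of the barrier in electronic energy above the separated molecules at ωB97M-V/def2-TZVP//B3LYP-D3(BJ)/def2-SVP in the gas phase: path 3, 19.1 kcal/mol, and path 4, 19.9 kcal/mol, about the same; path 1, 22.0 kcal/mol; path 2, 23.7 kcal/mol. For the pair that makes C8-C6 and C2-O1, the barrier in electronic energy above the separated molecules at ωB97M-V/def2-TZVP//B3LYP-D3(BJ)/def2-SVP in the gas phase of path 3 and that of path 4 lie 0.8 kcal/mol apart, which counts as about the same. On that pair, path 3 and path 4 lie too close to name a winner. Turning to path 1, the barrier in electronic energy above the separated molecules at ωB97M-V/def2-TZVP//B3LYP-D3(BJ)/def2-SVP in the gas phase of path 3 lies 2.9 kcal/mol below that of path 1. Turning to path 2, the barrier in electronic energy above the separated molecules at ωB97M-V/def2-TZVP//B3LYP-D3(BJ)/def2-SVP in the gas phase of path 3 lies 4.6 kcal/mol below that of path 2. The series spans a range of 4.6 kcal/mol between the lowest and the highest value of the barrier in electronic energy above the separated molecules at ωB97M-V/def2-TZVP//B3LYP-D3(BJ)/def2-SVP in the gas phase in the series.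

What sets the transition states apart? Take their place on the path: computed, the transition state is central in all four paths. For the pairing of C2 with C6, at the transition state of path 2, C2-C6 is further along than C8-O1, and at the transition state of path 1, C8-O1 is less advanced than C2-C6.

Now the products. Computed for the four paths, in rising order of the reaction energy in electronic energy between the separate, relaxed molecules of the two sides at ωB97M-V/def2-TZVP//B3LYP-D3(BJ)/def2-SVP in the gas phase: path 2, -32.6 kcal/mol; path 3, -30.9 kcal/mol, and path 4, -30.8 kcal/mol, about the same; path 1, -27.6 kcal/mol. Does the reaction energy go along with the barrier here? Among the four paths, in three of the five pairs that differ in both, the lower barrier in electronic energy above the separated molecules at ωB97M-V/def2-TZVP//B3LYP-D3(BJ)/def2-SVP in the gas phase goes with the higher reaction energy between the separate, relaxed molecules of the two sides, in the other two with the lower: the two do not go one way together.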